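`CCC[C@H:5]1[CH2:7][C:9](=O)[O:3]1>>CCC[CH:5]=[CH2:7].O=[C:9]=[O:3]`

`N#Cc1ccc([C@@H:5]2[CH2:7][C:9](=O)[O:3]2)cc1>>N#Cc1ccc([CH:5]=[CH2:7])cc1.O=[C:9]=[O:3]`

Taken from left to right as drawn, the one reaction is a loss of carbon dioxide from a beta-lactone ([2+2] cycloreversion to an alkene) and so is the other.

Both reactions start from the same four-membered ring, built from C5, C7, C9 and O3, with a carbonyl oxygen on C9, and both end in two separate molecules: an alkene and carbon dioxide. On the right-hand side two of the ring bonds are gone: C7-C9 breaks and C5-O3 breaks. C7-C5 rises to a double bond, and that is the alkene. O3-C9 rises to a double bond, and that completes the carbon dioxide, with two doubly bonded oxygens on C9. C5 is a stereocentre on the left-hand side and an alkene carbon on the right.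

The one group that is changed stands directly on C5, an atom whose bonds change, on both sides of the arrow. In the propyl member it is a straight three-carbon chain, attached to the ring on the left and to the alkene on the right. In the 4-cyanophenyl member it is a benzene ring, attached in the same two places. Its cyano group lies further off, across that benzene ring from C5.

A difference of 1.0 kcal/mol or less is too close to call; above that, the lower reaction energy is the more negative or less positive one; neither the kind of energy nor the level changes: each number is an electronic reaction energy at B3LYP-D3(BJ)/def2-SVP; the same structures, those optimised in the gas phase, are used in both media; right-hand side less left-hand side, taken between the separate, relaxed molecules of the two sides: that is either member's reaction energy.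

The propyl member has a reaction energy of -6.9 kcal/mol in the gas phase, the 4-cyanophenyl member one of -12.3 kcal/mol; the 4-cyanophenyl member's reaction energy is the lower of the two, by 5.4 kcal/mol.

Taken in a conductor-like polarizable continuum model of acetonitrile, the reaction energy is -3.3 kcal/mol in the propyl member's case and -9.4 kcal/mol in the 4-cyanophenyl member's; the two differ by 6.1 kcal/mol, with the 4-cyanophenyl member the lower.

The difference, the 4-cyanophenyl member's reaction energy less the propyl member's, is what a formal exchange would cost or give: the 4-cyanophenyl member's reaction forwards together with the propyl member's backwards.

Putting the conductor-like model of acetonitrile in place of the gas phase shifts the propyl member's reaction energy by +3.6 kcal/mol and the 4-cyanophenyl member's by +2.9 kcal/mol; with its sign, the difference is -5.4 kcal/mol before and -6.1 kcal/mol after the change, 0.7 kcal/mol apart.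

For this class the count runs over 196 pairs, which draw on 106 reactions: signs aside, the median is 2.7 kcal/mol for a reaction energy's shift and 0.6 kcal/mol for a difference's change, and 1.0 kcal/mol bounds the change in eight pairs out of ten; a lower member is named in the gas phase in 140 pairs; in the conductor-like model of acetonitrile that member stays lower in 120, gives way in none, and the call is too close in 20; this pair was itself counted.

Given a further pair from this class, the difference in the gas phase is kept as the estimate in the conductor-like model of acetonitrile, with 1.0 kcal/mol either way covering eight cases out of ten; of the 140 ranked pairs the ranking survives in 120; for a single reaction energy the median shift is 2.7 kcal/mol, two times the difference's 0.6 kcal/mol or more; the 1.0 kcal/mol reflects how the differences scatter, not how accurate the continuum model is.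

This pair's own difference changes by 0.7 kcal/mol between the two settings, within the rule's 1.0 kcal/mol; the ranking is the same both times: the 4-cyanophenyl member lies lower in the gas phase and in the conductor-like model of acetonitrile.

How often such an estimate holds was counted on some computed cases of the class; for further cases it may hold less often.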